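Begin with the ring of atoms in which the bonds change, in the step `C[NH:7][C:3](C)(C)[CH2:8][O:5]O>>C[NH:7][CH2:8][C:3](C)(C)[O:5]O`: at the saddle point C3, N7, C8 and O5 form a ring of four atoms. A carbon-nitrogen bond forms, a carbon-oxygen bond forms, a carbon-nitrogen bond breaks and a carbon-oxygen bond breaks: this pattern the step shares with the other members of its class, steps that start from one molecule, all from two public data sets, all recomputed at one level. The class takes in which changing bonds share an atom and leaves out all else in a structure; in size the members go up to 9 non-hydrogen atoms.

What do you have in the reactant? One open chain, with an amine and a hydroperoxide group in the same molecule. Take N7: it bears a methyl group and a hydrogen, and it stands on C3. C3 carries two methyl groups as well and is joined to the methylene carbon C8. C8 bears two hydrogens and O5, and O5 is bonded to the second oxygen of the hydroperoxide group, the one that carries a hydrogen. Neither drawn molecule holds a ring. Which bonds change, then? Four of them, and you can read each one off the labels. C3-N7 breaks, and C8-O5 breaks. C8-N7 forms, and C3-O5 forms. What is new in the product? The methylene carbon C8 now bears N7, and C3 now bears the hydroperoxide group through O5.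

One level throughout, B3LYP-D3(BJ)/def2-SVP, gas phase, geometries and harmonic frequencies included; in this class one molecule passes through the saddle point; each barrier is taken from the minimum at the reactant end of the path. A barrier with zero-point energy is the electronic barrier plus the change in the energy that vibrations retain at absolute zero. For this step the calculation gives 73.4 kcal/mol in electronic energy and 70.5 kcal/mol with zero-point energy: its correction is -2.9 kcal/mol. 104 of this class's steps give a median correction of -4.0 kcal/mol; their middle four fifths span -4.6 kcal/mol to -2.8 kcal/mol; the step told here lies inside that range. An estimate for a further step of the class: its electronic barrier with 4.0 kcal/mol taken off, give or take 1.2 kcal/mol; at least four counted steps in five bear that out. Checked on this step itself: 69.4 kcal/mol from the rule, 70.5 kcal/mol from the calculation, a distance of 1.1 kcal/mol, inside the margin.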